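In `COC(OC)S[C:8]([O:7][CH2:5][CH:1]=[CH2:2])=[S:4]>>COC(OC)S[C:8](=[O:7])[S:4][CH2:2][CH:1]=[CH2:5]`, S4-C2 forms and O7-C5 breaks. As drawn, from left to right, this step is a [3,3] rearrangement of an O-allylic thiono compound to the S-allylic thiolo compound, drawn as one step. The reactant `[CH2:2]=[CH:1][CH2:5][O:7][C:8](=[S:4])SC(OC)OC` is a dithiocarbonate in which C8 carries O7, a double bond to S4, and an unlabelled second sulfur; that sulfur is bonded to a carbon bearing two methoxy groups and one hydrogen. O7 links C8 to the allyl chain, in which C5 is a methylene group, C1 bears one hydrogen, and C2 is the methylene end of the C1-C2 double bond. The product `[CH2:5]=[CH:1][CH2:2][S:4][C:8](=[O:7])SC(OC)OC` has O7 as the oxygen of a carbonyl group at C8 and the allyl chain on S4. S4-C8 drops to a single bond, and C8-O7 rises to a double bond. In the chain, C1-C2 drops to a single bond, and C5-C1 rises to a double bond. C5 is the methylene end of the product's chain, and C2 is the methylene group bonded to S4. At the saddle point, the reacting atoms form a ring of six atoms with a boat shape. The barriers told here are electronic energies, all at B3LYP-D3(BJ)/def2-SVP; every structure stays as optimised in the gas phase; a solvent model changes the energy alone; a barrier is counted from the reactant at its lowest located minimum. In the gas phase this step's barrier is 25.9 kcal/mol; in a conductor-like polarizable continuum model of toluene it is 24.9 kcal/mol: the change of medium shifts the barrier by -1.0 kcal/mol. With 367 steps of this class counted, the same change of medium shifts the barrier by -0.9 kcal/mol in the median, and by -1.3 kcal/mol to -0.3 kcal/mol in eight of ten; this step belongs to those counted and lies within that span. Should a further step of the class come up, the estimate of the barrier in the conductor-like model of toluene is the value in the gas phase less 0.9 kcal/mol; the margin that goes with the estimate is 0.6 kcal/mol, the farthest that the span runs from its median; the margin speaks of the shift alone and leaves open whether the continuum model is right; at 0.6 kcal/mol the margin is over half of the median's 0.9 kcal/mol: the rule says which way the barrier shifts rather than how far. For the step at hand, 25.9 kcal/mol less 0.9 kcal/mol gives 25.0 kcal/mol, beside 24.9 kcal/mol computed in the conductor-like model of toluene, so that 0.1 kcal/mol lies between the two, inside the margin; had nothing been taken off, 1.0 kcal/mol would lie between the two.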